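`C[S@@:2](=O)[O:3][CH2:1][C:6](c1ccccn1)=[CH2:8]`

C8-S2 forms and C1-O3 breaks in the reaction `C[S@@:2](=O)[O:3][CH2:1][C:6](c1ccccn1)=[CH2:8]>>C[S@:2](=O)([CH2:8][C:6](c1ccccn1)=[CH2:1])=[O:3]`. As drawn, from left to right, this step is a [2,3] rearrangement of an allyl sulfinate to an allyl sulfone. On the left stands the sulfinate `[CH2:8]=[C:6]([CH2:1][O:3][S@@:2](C)=O)c1ccccn1`: S2 carries a methyl group, a doubly bonded oxygen and the singly bonded O3, and O3 is bonded to the methylene carbon C1. C1 is joined to C6, which bears a pyridine ring through the ring carbon next to the ring nitrogen, and C6 is doubly bonded to the terminal methylene carbon C8. On the right stands the sulfone `[CH2:1]=[C:6]([CH2:8][S:2](C)(=O)=[O:3])c1ccccn1`: S2 carries the methyl group, two doubly bonded oxygens, one of them O3, and the methylene carbon C8. C8 is singly bonded to C6, and C1 is now the terminal methylene carbon, doubly bonded to C6. C8-C6 drops to a single bond, C6-C1 rises to a double bond, and O3-S2 rises to a double bond. C6, with its pyridine ring, is the middle carbon of the allyl unit, between the ends C1 and C8. Both levels are run on one set of geometries, from B3LYP-D3(BJ)/def2-SVP; the comparison is of electronic energies in the gas phase; by reaction energy is meant the difference between the reactant and the product, each at its lowest located minimum. This step's reaction energy reads 2.0 kcal/mol at B3LYP-D3(BJ)/def2-SVP and -12.9 kcal/mol at B3LYP-D3(BJ)/def2-TZVP: the reaction energy shifts by -14.9 kcal/mol; the reaction energy's sign turns between the two levels. In this class, with 97 steps counted, the shift has a median of -14.5 kcal/mol, eight of ten from -15.4 kcal/mol to -13.2 kcal/mol; this step is among those counted and lies inside that span. With a further step of this class in hand, the estimate of the reaction energy at B3LYP-D3(BJ)/def2-TZVP is the value at B3LYP-D3(BJ)/def2-SVP less 14.5 kcal/mol, allowing 1.3 kcal/mol (how far that span reaches from its median); what the margin covers is the shift's spread among the counted steps, not the error of either level. For this step the rule yields 2.0 kcal/mol less 14.5 kcal/mol, that is -12.5 kcal/mol; the calculation at B3LYP-D3(BJ)/def2-TZVP has -12.9 kcal/mol; the two values lie 0.4 kcal/mol apart, inside the margin.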